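Note to self on the direct addition of dihydrogen to an aldehyde, forecast against calculation. On seeing the structures, the forecaster thought of a four-centre exchange of bonds, and it reasoned that such an arrangement should be close to forbidden by symmetry. The barrier was therefore expected to be very high. The forecaster argued that the amino-substituted vinyl group would push electron density toward the carbonyl group. It reasoned that this should make the oxygen more willing to take a proton-like hydrogen, while the carbon would be less eager for a hydride-like one. The forecaster judged that the two effects would roughly cancel, so the barrier should sit near that of a plain aldehyde. It thought the basic oxygen might pull the value slightly below that. On geometry, the forecaster pictured the bond of dihydrogen as stretched past its resting length but still present, and it expected the new bond to carbon to be still long. The forecaster assumed that the step would release only a limited amount of energy, so the transition state should lie roughly midway along the path.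

Now the structures as drawn, to keep the labels straight. The reaction is `C=C(N(C)N)[CH:8]=[O:5].[H][H]>>C=C(N(C)N)[CH2:8][OH:5]`. To fix the names: partner A is `[H][H]`, which bears Ha and Hb, and partner B is `C=C([CH:8]=[O:5])N(C)N`, which bears O5 and C8. Ha-Hb breaks, C8-Hb forms and O5-Ha forms, while C8-O5 drops to a single bond. At the saddle point the reacting atoms Ha, Hb, C8 and O5 make a ring of four atoms, and the path runs in one stage.

Geometry comes next, starting with dihydrogen itself. The optimised structures have Ha-Hb at 0.76 Å at the reactant end of the path and then Ha-Hb at 0.99 Å at the transition state. Verdict for that bond: the forecast of 1.04 Å for Ha-Hb is 0.05 Å longer than the calculated value and counts as a hit. For the new bond to carbon the saddle point shows C8-Hb at 1.44 Å, against C8-Hb at 1.10 Å at the product end of the path. The blind forecast of 1.48 Å for C8-Hb at the transition state is 0.04 Å longer than the calculated value and counts as a hit. The bond to oxygen I note for completeness: the calculation finds O5-Ha at 1.42 Å, and O5-Ha at 0.97 Å at the product end of the path.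

How high is the climb? A convention before any energy: barriers are counted from the separated molecules; unless something else is named they are given in electronic energy, in the gas phase, at M06-2X/def2-TZVP//B3LYP-D3(BJ)/def2-SVP. The split into parts is worth keeping, and in it the 13.8 kcal/mol of electronic energy to distort partner A, the 30.6 kcal/mol of electronic energy to distort partner B and the electronic interaction energy of 28.0 kcal/mol between them add up to the barrier of 72.4 kcal/mol in electronic energy above the separated molecules at B3LYP-D3(BJ)/def2-SVP in the gas phase. Between the two partners, the electronic distortion energy of partner A at B3LYP-D3(BJ)/def2-SVP in the gas phase, 13.8 kcal/mol, is smaller than that of partner B, 30.6 kcal/mol. At the other single-point level I get a barrier of 71.0 kcal/mol in electronic energy above the separated molecules at ωB97M-V/def2-TZVP//B3LYP-D3(BJ)/def2-SVP in the gas phase. The reference value for these notes comes out as a barrier of 71.8 kcal/mol in electronic energy above the separated molecules at M06-2X/def2-TZVP//B3LYP-D3(BJ)/def2-SVP in the gas phase. On the height, then, the blind forecast of 74.0 kcal/mol for the barrier in electronic energy above the separated molecules at M06-2X/def2-TZVP//B3LYP-D3(BJ)/def2-SVP in the gas phase lies 2.2 kcal/mol over the calculated value.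

Where does the saddle point stand along the path? One definition is needed here: by bond order is meant the Wiberg bond order in the IAO basis, by charge the IAO charge, at B3LYP-D3(BJ)/def2-SVP. Bond by bond, Ha-Hb stands at 74% of its change in bond order at the transition state, and C8-Hb stands at 42% of its change in bond order. For the remaining bond, O5-Ha stands at 17% of its change in bond order. Over the whole set, on average the three forming and breaking bonds stand at 44% of their change in bond order. Charge moves between the partners as well: partner A has given up 0.37 e of charge at the transition state. On Ha the computed charges are 0.00 e on Ha at the reactant end of the path and 0.37 e on Ha at the transition state. As to position, the blind forecast that the transition state would be central holds: this is a central transition state.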